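Student: How can I put a number on the barrier for hydrogen loss from this aziridine before anything has been calculated for it?

Tutor: Begin with the drawings. The reactant is `CN1C[C@H]1C=O`, written with labels as `O=C[C@H]1[N:9]([CH3:8])[CH2:5]1`. It is a three-membered ring made of the nitrogen N9, the carbon C5 and a stereocentre that bears the formyl group. N9 also carries a methyl group, whose carbon is C8. On the product side stand `[CH2-:8][N+:9]1=[CH:5][C@H]1C=O` and `[H][H]`. Compare the two sides atom by atom. H8 sits on C8 and H5 sits on C5, and both end up in the hydrogen molecule. C8-H8 breaks, C5-H5 breaks, and H8-H5 forms. What remains is drawn with a negative formal charge on C8, a positive one on N9, and a double bond from N9 to C5 inside the ring. The formyl group and the stereocentre are drawn the same on both sides.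

Now a number is wanted, and here a class of related reactions helps. By what do its members belong to one class?

The members of the class share this much: H8-H5 forms, C8-H8 and C5-H5 break, and C8-N9 changes its bond order, from one reactant molecule, in the data set of Grambow, Pattanaik and Green, computed anew at B3LYP-D3(BJ)/def2-SVP. Nothing else is shared by rule. The numbers of the class are counted over 35 of the reactions of this class from the data set of Grambow, Pattanaik and Green that we have computed anew, each with a path of our own that joins its two ends.

Before an energy is named, its convention: the level is ωB97M-V/def2-TZVP//B3LYP-D3(BJ)/def2-SVP in the gas phase and the energies are given in electronic energy, unless something else is named; a barrier is counted from the minimum at the reactant end of the path.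

How close does such a card come when it is tried on its own members? The test yields a mean absolute error of 5.1 kcal/mol for the card's own estimate of the barrier in electronic energy (the median of the other members), each member left out in turn.

The anchor itself is a median barrier of the class of 89.1 kcal/mol in electronic energy above the minimum at the reactant end of the path. That is a median over other molecules and belongs to the class.

For the aziridine, the class card's estimate of 89.0 kcal/mol for the barrier in electronic energy above the minimum at the reactant end of the path at ωB97M-V/def2-TZVP//B3LYP-D3(BJ)/def2-SVP in the gas phase, made without this reaction, came out 1.0 kcal/mol too low.

Next comes the reaction's own saddle point, for which the calculation finds a barrier of 90.0 kcal/mol in electronic energy above the minimum at the reactant end of the path at ωB97M-V/def2-TZVP//B3LYP-D3(BJ)/def2-SVP in the gas phase. Between the two ends of the same path lies a reaction energy of 74.9 kcal/mol in electronic energy between the minima at the two ends of the path at ωB97M-V/def2-TZVP//B3LYP-D3(BJ)/def2-SVP in the gas phase.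

Where on the path does the saddle point lie, and how far have the bonds come there? For such words one convention is needed: bond orders are Wiberg bond orders in the IAO basis, at B3LYP-D3(BJ)/def2-SVP. By that measure, this is a late transition state. For the two breaking bonds, at the transition state, C8-H8 and C5-H5 are about equally far along.

The lengths can be approached the same way as the barrier. The saddle points of the class have a median H8-H5 length of 0.90 Å at the transition states of the class, a median C8-H8 length of 1.89 Å and a median C5-H5 length of 1.72 Å.

What does the card say for the three bonds of the aziridine? For the new bond, the class card's estimate of 0.90 Å for H8-H5 at the transition state, made without this reaction, came out exactly right. For the bond at the methyl carbon, the class card's estimate of 1.89 Å for C8-H8 at the transition state, made without this reaction, came out 0.03 Å too long. For the bond at the ring carbon, the class card's estimate of 1.72 Å for C5-H5 at the transition state, made without this reaction, came out exactly right.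

The optimised saddle point of this reaction has 0.90 Å for H8-H5 and 1.86 Å for C8-H8 and 1.72 Å for C5-H5 at the transition state.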